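The bonds to be made and broken all sit between the named atoms of this reaction: `[BH3-:3][NH3+:7].C[C:9](Cc1ccco1)=[O:6]>>[BH2:3][NH2:7].C[C@@H:9](Cc1ccco1)[OH:6]`. As drawn, from left to right, this step is a transfer of two hydrogens from an amine borane to a carbonyl group.

The bonds to form are H7-O6 and H3-C9, and the bonds to break are H7-N7 and B3-H3. C9-O6 drops to a single bond. In the amine borane, boron B3 and nitrogen N7 are joined by a single bond, and each carries three hydrogens. H3 is one of the three on B3, and H7 is one of the three on N7. As drawn, B3 has a formal negative charge and N7 a formal positive charge. The other partner is a ketone. Its carbonyl carbon C9 is double-bonded to the oxygen O6 and carries two carbon groups, a methyl group and a methylene group. That methylene group links C9 to a furan ring, at the ring carbon next to the ring oxygen. The ring has five atoms, four carbons and one oxygen, and none of them carries a label. In the ketone, C9 and O6 bear no hydrogen. Each of the two moving hydrogens starts on the amine borane and ends on the carbonyl group: H3 goes from B3 to C9, and H7 goes from N7 to O6. The new alcohol has the former H3 on C9 and the former H7 on O6, with C9 drawn as a defined stereocentre. In the other product, B3 and N7 bear two hydrogens each and no formal charge, and B3-N7 is drawn as a single bond.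

Gas phase, electronic energies, barriers from the complex of the two partners; the geometries come from B3LYP-D3(BJ)/def2-SVP. The two molecules first bind to a complex that lies 14.0 kcal/mol below them at B3LYP-D3(BJ)/def2-SVP; the saddle point lies above that complex and 1.9 kcal/mol below the separated molecules: hence the barriers here count from the complex. Keep basis-set superposition in mind: with a double-zeta basis, partners that sit close use each other's basis functions, so the complex and the saddle point both come out a few kcal/mol too low relative to the separated molecules. Between B3LYP-D3(BJ)/def2-SVP and ωB97M-V/def2-TZVP this step's barrier moves by +4.1 kcal/mol: from 12.1 kcal/mol to 16.2 kcal/mol. Its class, 155 steps computed alike, has a median of +3.4 kcal/mol for that change, with eight of ten from +2.4 kcal/mol to +4.3 kcal/mol: this step lies inside that span. A next step of this class computed alike: its barrier at B3LYP-D3(BJ)/def2-SVP plus the class's median, give or take 1.0 kcal/mol, is what to expect at ωB97M-V/def2-TZVP: it held in eight of ten or more of these steps. On this step itself 12.1 kcal/mol with the median added gives 15.5 kcal/mol, 0.7 kcal/mol from the 16.2 kcal/mol at ωB97M-V/def2-TZVP: within that allowance; taken as it is, the barrier at B3LYP-D3(BJ)/def2-SVP misses that at ωB97M-V/def2-TZVP by 4.1 kcal/mol; this step is one of the 155 steps counted.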